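I need two new bonds in `[CH2:9]=[N+:1]=[N-:5].C[C:2]#[C:7]c1cccc(C#N)c1>>C[C:2]1=[C:7](c2cccc(C#N)c2)[CH2:9][N:1]=[N:5]1`: C9-C7 and N5-C2. C9 is the methylene carbon of `[CH2:9]=[N+:1]=[N-:5]`, and N5 is its end nitrogen. In `C[C:2]#[C:7]c1cccc(C#N)c1`, C7 is the alkyne carbon that carries the ring with the cyano group, and C2 is the alkyne carbon that carries the methyl group. C9-N1 drops to a single bond. C7-C2 is drawn triple on the left and double on the right. I count round the product: C2, C7, C9, N1, N5. That is a ring of five atoms.

The step drawn here, read from left to right, is a 1,3-dipolar cycloaddition of a diazo compound to an alkyne.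

Now the geometries. The saddle point and the minima on both sides were optimised at B3LYP-D3(BJ)/def2-SVP, in gas phase. Every other level I use is a single point on those geometries. At the saddle point the reacting atoms form a ring of five atoms.

Two questions are open. How high is the barrier to making C9-C7 and N5-C2? And how far does that number differ from level to level, along with the reaction energy?

Unless something else is named, an energy here is an electronic energy at B3LYP-D3(BJ)/def2-SVP in the gas phase and a barrier is counted from the separated molecules. On that footing the calculation gives a barrier of 15.6 kcal/mol above the separated molecules, in electronic energy at B3LYP-D3(BJ)/def2-SVP in the gas phase. For the whole step I have a reaction energy of -52.6 kcal/mol between the separate, relaxed molecules of the two sides, in electronic energy at B3LYP-D3(BJ)/def2-SVP in the gas phase.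

Now I leave the geometries alone and take the single points one at a time. Two of them share a basis set, and two share another. Which way does each one shift the barrier?

The first single point has a barrier of 20.2 kcal/mol above the separated molecules, in electronic energy at B3LYP/6-31G(d)//B3LYP-D3(BJ)/def2-SVP in the gas phase. Set against B3LYP-D3(BJ)/def2-SVP, B3LYP/6-31G(d)//B3LYP-D3(BJ)/def2-SVP raises the barrier, counted from the separated molecules, by 4.6 kcal/mol; both barriers are in electronic energy in the gas phase. The reaction side reads as a reaction energy of -49.7 kcal/mol between the separate, relaxed molecules of the two sides, in electronic energy at B3LYP/6-31G(d)//B3LYP-D3(BJ)/def2-SVP in the gas phase.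

The second single point has a barrier of 13.8 kcal/mol above the separated molecules, in electronic energy at B3LYP-D3(BJ)/6-31G(d)//B3LYP-D3(BJ)/def2-SVP in the gas phase. Set against B3LYP-D3(BJ)/def2-SVP, B3LYP-D3(BJ)/6-31G(d)//B3LYP-D3(BJ)/def2-SVP lowers the barrier, counted from the separated molecules, by 1.8 kcal/mol; both barriers are in electronic energy in the gas phase. For the whole step I note a reaction energy of -56.9 kcal/mol between the separate, relaxed molecules of the two sides, in electronic energy at B3LYP-D3(BJ)/6-31G(d)//B3LYP-D3(BJ)/def2-SVP in the gas phase.

For the third single point I write down a barrier of 17.6 kcal/mol above the separated molecules, in electronic energy at B3LYP-D3(BJ)/def2-TZVP//B3LYP-D3(BJ)/def2-SVP in the gas phase. Set against B3LYP-D3(BJ)/def2-SVP, B3LYP-D3(BJ)/def2-TZVP//B3LYP-D3(BJ)/def2-SVP raises the barrier, counted from the separated molecules, by 2.0 kcal/mol; both barriers are in electronic energy in the gas phase. The step ends with a reaction energy of -47.9 kcal/mol between the separate, relaxed molecules of the two sides, in electronic energy at B3LYP-D3(BJ)/def2-TZVP//B3LYP-D3(BJ)/def2-SVP in the gas phase.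

The fourth single point has a barrier of 20.7 kcal/mol above the separated molecules, in electronic energy at ωB97X-D/def2-TZVP//B3LYP-D3(BJ)/def2-SVP in the gas phase. The two sides of the step stand at a reaction energy of -53.9 kcal/mol between the separate, relaxed molecules of the two sides, in electronic energy at ωB97X-D/def2-TZVP//B3LYP-D3(BJ)/def2-SVP in the gas phase. Set against B3LYP-D3(BJ)/def2-SVP, ωB97X-D/def2-TZVP//B3LYP-D3(BJ)/def2-SVP raises the barrier, counted from the separated molecules, by 5.1 kcal/mol; both barriers are in electronic energy in the gas phase.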